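In the ketene `O=[C:7]=[CH:1]Cl`, C7 carries a doubly bonded oxygen and is doubly bonded to C1, which bears one chlorine and one hydrogen. In the aldehyde `N#Cc1cccc([CH:4]=[O:9])c1`, C4 bears one hydrogen, is doubly bonded to O9 and is attached to a benzene ring whose cyano group stands meta to it. The product `N#Cc1cccc([C@@H:4]2[C@@H:1](Cl)[C:7](=O)[O:9]2)c1` contains a four-membered ring of C4, C1, C7 and O9, with the chlorine still on C1, the aryl group on C4 and the exocyclic carbonyl oxygen on C7. C1-C4 forms and C7-O9 forms as new bonds, while C1-C7 drops to a single bond and C4-O9 drops to a single bond.

The saddle point of this step and the minima on both sides were optimised at B3LYP-D3(BJ)/def2-SVP in the gas phase, and each other level here is a single point on those structures. How high is the barrier at the level of the geometry, and what reaction energy goes with it? What does each other level give on the same structures, and by how much does its barrier differ from the first one?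

Energies are given in electronic energy at B3LYP-D3(BJ)/def2-SVP in the gas phase, unless something else is named, and a barrier is counted from the separated molecules. The step has a 10.4 kcal/mol barrier in electronic energy above the separated molecules at B3LYP-D3(BJ)/def2-SVP in the gas phase. Beside that barrier stands a reaction energy in electronic energy between the separate, relaxed molecules of the two sides at B3LYP-D3(BJ)/def2-SVP in the gas phase that comes to -33.1 kcal/mol.

The first single point assigns the step a 14.0 kcal/mol barrier in electronic energy above the separated molecules at B3LYP/6-31G(d)//B3LYP-D3(BJ)/def2-SVP in the gas phase. The same structures yield a reaction energy in electronic energy between the separate, relaxed molecules of the two sides at B3LYP/6-31G(d)//B3LYP-D3(BJ)/def2-SVP in the gas phase that comes to -28.9 kcal/mol. Going from B3LYP-D3(BJ)/def2-SVP to B3LYP/6-31G(d)//B3LYP-D3(BJ)/def2-SVP, in electronic energy in the gas phase, raises the barrier, counted from the separated molecules, by 3.6 kcal/mol.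

The same basis set serves the next single point. Here the step has a 9.6 kcal/mol barrier in electronic energy above the separated molecules at B3LYP-D3(BJ)/6-31G(d)//B3LYP-D3(BJ)/def2-SVP in the gas phase, and its two sides are separated by a reaction energy in electronic energy between the separate, relaxed molecules of the two sides at B3LYP-D3(BJ)/6-31G(d)//B3LYP-D3(BJ)/def2-SVP in the gas phase that comes to -34.2 kcal/mol. Going from B3LYP-D3(BJ)/def2-SVP to B3LYP-D3(BJ)/6-31G(d)//B3LYP-D3(BJ)/def2-SVP, in electronic energy in the gas phase, moves the barrier, counted from the separated molecules, by 0.8 kcal/mol, which counts as about the same.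

The functional of the geometry stays in place for the third single point, with another basis set. This calculation assigns the step a 12.7 kcal/mol barrier in electronic energy above the separated molecules at B3LYP-D3(BJ)/def2-TZVP//B3LYP-D3(BJ)/def2-SVP in the gas phase. With it comes a reaction energy in electronic energy between the separate, relaxed molecules of the two sides at B3LYP-D3(BJ)/def2-TZVP//B3LYP-D3(BJ)/def2-SVP in the gas phase that comes to -27.8 kcal/mol. Going from B3LYP-D3(BJ)/def2-SVP to B3LYP-D3(BJ)/def2-TZVP//B3LYP-D3(BJ)/def2-SVP, in electronic energy in the gas phase, raises the barrier, counted from the separated molecules, by 2.3 kcal/mol.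

A different functional comes next, on the basis set of the first two single points. The step then has a 14.9 kcal/mol barrier in electronic energy above the separated molecules at M06-2X/6-31G(d)//B3LYP-D3(BJ)/def2-SVP in the gas phase. Beside it stands a reaction energy in electronic energy between the separate, relaxed molecules of the two sides at M06-2X/6-31G(d)//B3LYP-D3(BJ)/def2-SVP in the gas phase that comes to -38.1 kcal/mol. Going from B3LYP-D3(BJ)/def2-SVP to M06-2X/6-31G(d)//B3LYP-D3(BJ)/def2-SVP, in electronic energy in the gas phase, raises the barrier, counted from the separated molecules, by 4.5 kcal/mol.

The final single point keeps that functional and takes another basis set. For the closure of the ring it gives a 16.7 kcal/mol barrier in electronic energy above the separated molecules at M06-2X/6-311+G(d,p)//B3LYP-D3(BJ)/def2-SVP in the gas phase. With it comes a reaction energy in electronic energy between the separate, relaxed molecules of the two sides at M06-2X/6-311+G(d,p)//B3LYP-D3(BJ)/def2-SVP in the gas phase that comes to -34.2 kcal/mol. Going from B3LYP-D3(BJ)/def2-SVP to M06-2X/6-311+G(d,p)//B3LYP-D3(BJ)/def2-SVP, in electronic energy in the gas phase, raises the barrier, counted from the separated molecules, by 6.3 kcal/mol.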